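How close does the aryl radical carbon stand to the allyl group at the transition state, and what does the ring closure cost?

The step as drawn is `C1(=CC[C@@]2(C)[C@@H](C1)CC[C@@H]2O)c1ccc(OC[CH:3]=[CH2:2])[c:5]c1OC>>O(C)c1c(ccc2[c:5]1[C@@H:3]([CH2:2])CO2)C1C[C@@H]2[C@@](CC=1)(C)[C@@H](O)CC2`. As drawn, the step is a five-membered ring closure by an aryl radical on an allyl group.

What has to change? In the reactant C5 is the radical carbon of the aryl ring, and the allyl group hangs on the oxygen of the neighbouring ring carbon. One bond forms, C3-C5, to the inner alkene carbon, and no bond breaks. C2-C3 falls to a single bond, which leaves C2 as a methylene radical outside the new ring.

What sits around the reacting atoms? On the other side of C5 stands the ring carbon with the methoxy group, and beyond that carbon the ring bears the bicyclic alkenyl group with its hydroxyl. C3 carries the methylene group bound to the ether oxygen, so the new ring contains that oxygen.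

How far apart are C3 and C5 in the transition state, and how much has the alkene bond stretched there? The computed saddle point has C3-C5 measuring 2.26 Å at the saddle point and C2-C3 at 1.35 Å at the transition state. For the alkene bond, the reactant has C2-C3 of length 1.32 Å at the path's start, and the product has C2-C3 at 1.48 Å at the product end. The new bond in the product shows C3-C5 measuring 1.51 Å at the product end of the path.

For the energies, gas-phase electronic energy is meant, counted from the reactant-side minimum. The origin of structures and energies is OrbMol v2, which is a neural network potential.

How high is the step? The calculation gives the closure a 4.2 kcal/mol barrier. One initial conformer lies behind the barrier.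

Where does the step finish? The ring closure comes out with a reaction energy that comes to -31.1 kcal/mol between the path's two minima. The potential was trained to match ωB97M-V in def2-TZVPD.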